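`[CuH:3]<-1(<-[C]2N(CCN2c2c(cc(cc2C)C)C)c2c(cc(cc2C)C)C)<-[CH2:1]=[CH:4]1Cn1cc(c2c1cccc2)C1=NS(=O)(c2c(N1)cccc2)=O`

Begin with the organic partner, an alkene held side-on by Cu3 through C1 and C4, and see the whole step: `[CuH:3]<-1(<-[C]2N(CCN2c2c(cc(cc2C)C)C)c2c(cc(cc2C)C)C)<-[CH2:1]=[CH:4]1Cn1cc(c2c1cccc2)C1=NS(=O)(c2c(N1)cccc2)=O>>[Cu:3](<-[C]1N(CCN1c1c(C)cc(cc1C)C)c1c(cc(cc1C)C)C)[CH2:1][CH2:4]Cn1cc(c2ccccc12)C1Nc2ccccc2S(=O)(N=1)=O`

On C4 you find a methylene, and that methylene is bonded to the ring nitrogen of a fused ring system, a benzene ring joined to a ring that holds this nitrogen. That system carries a cyclic sulfonyl amidine, itself fused to a second benzene ring. C1 carries only hydrogens. How do you read the drawing? Arrows in the drawing mark ligand atoms that lend electrons to the metal, and arrows from neighbouring carbons stand for one side-on hold.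

What else sits on the metal? The ligands on Cu3 at the start include a dimesityl imidazolidinylidene carbene. H3 is a hydride on Cu3, and the carbene carbon stays on Cu3 from start to end.

Which atoms move? As drawn, C4-H3 forms, and Cu3-H3 and Cu3-C4 break. C1-C4 is a double bond at the start and a single bond at the end, and Cu3-C1 is there at the end as a full bond. What do you call such a step?

The change drawn is an insertion of an alkene into a copper-hydrogen bond that leaves copper on the end carbon.

Now for what the drawing leaves open. Who chose the direction of addition? The direction of addition was fixed by the drawing and not chosen by the calculation, and the direction that puts Cu3 on C4 is not covered here. Was another group of the molecule given a turn? No other reactive group of the molecule was tried. Which spin state applies? The complex was computed as a singlet throughout. And what of the neighbouring steps?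

Just this step of the cycle was calculated.

Now turn to the shape along the step.

Both geometries and energies were taken from a neural network potential named OrbMol v2; the potential was trained to reproduce ωB97M-V/def2-TZVPD, and a small network, taught at that level on copper hydride insertions that leave copper on the inner carbon and on like steps at other metals, but on none that leave copper on the end carbon, corrected both geometries and energies.

What happens to H3 on its way across? Cu3-H3 is 1.57 Å in the first minimum and 1.62 Å in the transition structure, and C4-H3 is 1.60 Å at the transition state. What about the hold of the metal on C4? Cu3-C4 is 2.03 Å both in the first minimum and at the saddle point. And the alkene itself? C4-C1 goes from 1.38 Å in the first minimum to 1.44 Å at the saddle point. What can you say in the second minimum? Bond lengths at the end are not given, as too few were checked.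

Last come the energies.

The zero is the first minimum, with gas-phase electronic energy.

On the way from that zero, the step crosses an 11.5 kcal/mol barrier.

The barrier rests on a single starting conformer.

And where does it finish? Counted from the start, the final form is 25.3 kcal/mol lower. One caution belongs beside both figures. Electronic energies hold no zero-point energy, while a hydrogen moves in this step.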